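The forecaster thought of a tight cyclic arrangement of the two molecules on seeing the structures. As drawn, from left to right, this step is a transfer of two hydrogens from an amine borane to a carbonyl group. Partner A is `[BH3-:8][NH3+:6]`, which bears H6, N6, B8 and H8, and partner B is `COCC[CH:2]=[O:5]`, which bears C2 and O5. Let us put the atoms on the board. Partner A has boron and nitrogen joined, with H8 on boron and H6 on nitrogen. Partner B carries a methoxyethyl chain on the aldehyde carbon C2, and C2 is doubly bonded to O5. Two bonds form, H6-O5 and H8-C2, and two break, H6-N6 and B8-H8. C2-O5 drops to a single bond.

Now we follow the forecaster's reasoning from there. The forecaster reasoned that the hydride shift would lead. It reasoned that the boron-hydrogen bond would be the weaker and more polarizable one, and that the carbonyl carbon would be the site of the largest electron demand. The proton on nitrogen was expected to follow, so H6-N6 should be stretched only modestly at the transition state, and H6-O5 should still be a long contact. The forecaster pictured the hydride part leading and the proton part lagging. The forecaster concluded that the transition state would be central. For the barrier, it thought that the electronic cost of reorganizing two hydrogens and the carbonyl pi bond in one step would be moderate. It reasoned that the lost translational and rotational freedom of the two partners should add to that cost in free energy.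

We leave the forecast there and turn to the calculation. Before any energy goes on the board, we fix our convention. Unless something else is named, an energy here is a free energy (low modes after Grimme, 1 M) at ωB97M-V/def2-TZVP on geometries from B3LYP-D3(BJ)/def2-SVP in the gas phase, and a barrier is counted from the separated molecules. How high is the climb? The calculation gives a barrier in free energy (low modes after Grimme, 1 M) above the separated molecules at ωB97M-V/def2-TZVP//B3LYP-D3(BJ)/def2-SVP in the gas phase that comes to 13.9 kcal/mol. The blind forecast of 29.0 kcal/mol for the barrier in free energy (low modes after Grimme, 1 M) above the separated molecules at ωB97M-V/def2-TZVP//B3LYP-D3(BJ)/def2-SVP in the gas phase was 15.1 kcal/mol too high.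

Where does the whole step end up? We write down a reaction energy of -22.6 kcal/mol in free energy (low modes after Grimme, 1 M) between the separate, relaxed molecules of the two sides at ωB97M-V/def2-TZVP//B3LYP-D3(BJ)/def2-SVP in the gas phase.

What does the saddle point ask of each partner? The electronic distortion energy of partner A at B3LYP-D3(BJ)/def2-SVP in the gas phase, 21.4 kcal/mol, is larger than that of partner B, 14.1 kcal/mol. Once the two distorted partners meet, the computed structure has an electronic interaction energy of -36.6 kcal/mol between the two distorted partners at the transition state at B3LYP-D3(BJ)/def2-SVP in the gas phase. Next we look across at the frontier orbitals, where we find a gap of 6.7 eV from the HOMO of partner A to the LUMO of partner B at B3LYP-D3(BJ)/def2-SVP. The other pairing has a gap of 6.9 eV from the HOMO of partner B to the LUMO of partner A at B3LYP-D3(BJ)/def2-SVP.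

Now the geometry, and we begin on the nitrogen side. The computed path has an H6-N6 distance of 1.04 Å at the reactant end of the path and an H6-N6 distance of 1.17 Å at the transition state. The forecast of 1.15 Å for H6-N6 was 0.02 Å too short, which counts as a hit.

We cross over to the oxygen, where the new bond ends up with an H6-O5 distance of 0.97 Å at the product end of the path, and the saddle point has an H6-O5 distance of 1.32 Å at the transition state. The forecast of 1.55 Å for H6-O5 was 0.23 Å too long.

The other hydrogen is next on our board. Boron holds it with a B8-H8 distance of 1.23 Å at the reactant end of the path and a B8-H8 distance of 1.36 Å at the transition state. On the carbon we note an H8-C2 distance of 1.42 Å and an H8-C2 distance of 1.11 Å at the product end of the path.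

Let us turn from distances to electrons. Bond orders are Wiberg bond orders in the IAO basis and charges are IAO charges, at B3LYP-D3(BJ)/def2-SVP. Partner A has given up 0.22 e of charge at the transition state, and partner B has taken up 0.22 e of charge at the transition state. Boron shows a charge of -0.35 e on B8 at the reactant end of the path and a charge of -0.18 e on B8 at the transition state. The carbonyl oxygen shows a charge of -0.39 e on O5 at the reactant end of the path and a charge of -0.54 e on O5 at the transition state.

Between the heavy atoms, the saddle point has a C2-O5 bond order of 1.38 and a B8-N6 bond order of 0.92. What about the four bonds on our list? For the hydrogen moving between nitrogen and oxygen, H6-N6 stands at 32% of its change in bond order, and H6-O5 stands at 32% of its change in bond order. H6-O5 and H6-N6 are about equally far along at the transition state. For the hydrogen moving between boron and carbon, B8-H8 stands at 45% of its change in bond order at the transition state, and H8-C2 stands at 42% of its change in bond order. At the transition state, B8-H8 and H8-C2 are about equally far along. We add to the board a synchronicity of 0.90 at the transition state. On average the four forming and breaking bonds stand at 38% of their change in bond order at the transition state. The blind forecast that the transition state would be central does not hold: the saddle point is early.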